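The question is how high the barrier of the step `O=[C:5]1[CH:2]=[C:9](c2ccccc2Cl)[CH2:8]1>>O=[C:5]=[CH:2][C:9](c1ccccc1Cl)=[CH2:8]` stands, and by how much that number differs from level to level.

On the left, the ring as drawn has four carbon atoms: C5, C2, C9 and C8. C5 is the carbonyl carbon and carries the oxygen. Its two ring neighbours are C2, which bears one hydrogen, and C8, a methylene carbon. C9 carries the chlorophenyl group and stands next to both C2 and C8, with a double bond to C2. On the right, the ring is gone and the chlorophenyl group is still on C9. Comparing the two drawings, C5-C8 breaks. C5-C2 rises to a double bond, and so does C9-C8, while C2-C9 drops to a single bond. C8 thus ends as a methylene end on C9, and C5 ends with double bonds to oxygen and to C2.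

As drawn, from left to right, this step is an electrocyclic ring opening of a cyclobutenone to a vinylketene.

The saddle point and the minima on both sides were optimised at B3LYP-D3(BJ)/def2-SVP in the gas phase, and every other level here is a single point on those structures. How high is the saddle point at the level of the optimisation? What do the single points give? What separates the two ends of the step? And how large is each shift against the level of the optimisation?

Now the barriers. Barriers are counted from the reactant at its lowest located minimum; unless something else is named they are given in electronic energy, in the gas phase, at B3LYP-D3(BJ)/def2-SVP. Passing the saddle point costs a 27.4 kcal/mol barrier at B3LYP-D3(BJ)/def2-SVP in the gas phase, in electronic energy, above the reactant at its lowest located minimum. The first single point gives a 28.5 kcal/mol barrier at B3LYP/6-31G(d)//B3LYP-D3(BJ)/def2-SVP in the gas phase, in electronic energy, above the reactant at its lowest located minimum. Next comes a 30.9 kcal/mol barrier at M06-2X/6-31G(d)//B3LYP-D3(BJ)/def2-SVP in the gas phase, in electronic energy, above the reactant at its lowest located minimum. The third single point yields a 29.1 kcal/mol barrier at PBE0-D3(BJ)/def2-TZVP//B3LYP-D3(BJ)/def2-SVP in the gas phase, in electronic energy, above the reactant at its lowest located minimum. The fourth brings a 31.9 kcal/mol barrier at ωB97X-D/def2-SVP//B3LYP-D3(BJ)/def2-SVP in the gas phase, in electronic energy, above the reactant at its lowest located minimum.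

Now the two ends of the step. The open product `C=C(C=C=O)c1ccccc1Cl` comes with a 0.7 kcal/mol reaction energy at B3LYP-D3(BJ)/def2-SVP in the gas phase, in electronic energy, between the reactant and the product, each at its lowest located minimum. The first single point gives a 3.9 kcal/mol reaction energy at B3LYP/6-31G(d)//B3LYP-D3(BJ)/def2-SVP in the gas phase, in electronic energy, between the reactant and the product, each at its lowest located minimum. Next comes a 3.4 kcal/mol reaction energy at M06-2X/6-31G(d)//B3LYP-D3(BJ)/def2-SVP in the gas phase, in electronic energy, between the reactant and the product, each at its lowest located minimum. The third single point yields a 3.7 kcal/mol reaction energy at PBE0-D3(BJ)/def2-TZVP//B3LYP-D3(BJ)/def2-SVP in the gas phase, in electronic energy, between the reactant and the product, each at its lowest located minimum. The fourth brings a 4.3 kcal/mol reaction energy at ωB97X-D/def2-SVP//B3LYP-D3(BJ)/def2-SVP in the gas phase, in electronic energy, between the reactant and the product, each at its lowest located minimum.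

That leaves the shifts of the barrier, taken in the same sequence of levels. For the first single point, in electronic energy in the gas phase, the change from B3LYP-D3(BJ)/def2-SVP to B3LYP/6-31G(d)//B3LYP-D3(BJ)/def2-SVP raises the barrier, counted from the reactant at its lowest located minimum, by 1.1 kcal/mol. For the second, in electronic energy in the gas phase, the change from B3LYP-D3(BJ)/def2-SVP to M06-2X/6-31G(d)//B3LYP-D3(BJ)/def2-SVP raises the barrier, counted from the reactant at its lowest located minimum, by 3.5 kcal/mol. For the third, in electronic energy in the gas phase, the change from B3LYP-D3(BJ)/def2-SVP to PBE0-D3(BJ)/def2-TZVP//B3LYP-D3(BJ)/def2-SVP raises the barrier, counted from the reactant at its lowest located minimum, by 1.7 kcal/mol. For the fourth, in electronic energy in the gas phase, the change from B3LYP-D3(BJ)/def2-SVP to ωB97X-D/def2-SVP//B3LYP-D3(BJ)/def2-SVP raises the barrier, counted from the reactant at its lowest located minimum, by 4.5 kcal/mol.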